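`CCC[C:8]#[N+:6][S-:1].CC(C)(C)[C:5]#[CH:2]`

A propyl group sits on C8 of the nitrile sulfide and a tert-butyl group on C5 of the alkyne, with one hydrogen on C2, next to C5, and nothing beyond N6 but S1, in the reaction `CCC[C:8]#[N+:6][S-:1].CC(C)(C)[C:5]#[CH:2]>>CCC[c:8]1[n:6][s:1][cH:2][c:5]1C(C)(C)C`.

The step drawn here, read from left to right, is a 1,3-dipolar cycloaddition of a nitrile sulfide to an alkyne.

What is each reactant? The nitrile sulfide `CCC[C:8]#[N+:6][S-:1]` is a chain of three atoms, C8, N6 and S1. A triple bond joins C8 to N6, N6 carries the formal positive charge, and the terminal atom S1 carries the formal negative charge. The alkyne `[CH:2]#[C:5]C(C)(C)C` is a terminal one, with its triple bond between C5 and C2.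

Which new bonds appear? Two bonds form. C8-C5 joins the propyl-bearing carbon to the carbon with the tert-butyl group, and S1-C2 joins the sulfur to the carbon with the hydrogen.

What is the product? It is the isothiazole `CCC[c:8]1[n:6][s:1][cH:2][c:5]1C(C)(C)C`, a five-membered ring of one sulfur, one nitrogen and three carbons. The triple bonds C8-N6 and C5-C2 of the reactants are ring bonds in this product.

Each barrier stands above the separated molecules; all barriers rest on electronic energies from B3LYP-D3(BJ)/def2-SVP; every structure stays as optimised in the gas phase; a solvent model changes the energy alone.

This step has a barrier of 11.8 kcal/mol in the gas phase and one of 15.4 kcal/mol in a conductor-like polarizable continuum model of acetonitrile: the change of medium shifts the barrier by +3.6 kcal/mol.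

In the class as counted, 413 steps, the shifts centre on a median of +2.5 kcal/mol, with eight of ten inside +1.9 kcal/mol to +3.8 kcal/mol; this step is one of the counted; it lies within that span.

For a further step that belongs to this class, add 2.5 kcal/mol to the value in the gas phase, and the result estimates that step's barrier in the conductor-like model of acetonitrile, the margin being 1.3 kcal/mol, the farthest that the span runs from its median; what the margin covers is the shift's spread among the counted steps, not a model's error; at 1.3 kcal/mol the margin is over half of the median's 2.5 kcal/mol: the rule says which way the barrier shifts rather than how far.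

Worked through for this step, 11.8 kcal/mol plus 2.5 kcal/mol equals 14.3 kcal/mol; in the conductor-like model of acetonitrile the calculation finds 15.4 kcal/mol; the gap, 1.1 kcal/mol, lies inside the margin; with nothing added the gap would be 3.6 kcal/mol.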